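`O=[CH:4][C@@:5]1(CO)[NH:7][CH2:3]1`

Three bonds have to be broken and one made: C4-H4, C5-C3 and C5-N7 break, and C5-H4 forms. The reactant `O=[CH:4][C@@:5]1(CO)[NH:7][CH2:3]1` is an aziridine, a three-membered ring of C5, N7 and C3. The ring carbon C5 also carries a hydroxymethyl group and the aldehyde carbon C4, and H4 is the aldehyde hydrogen on C4. The products are the imine `[NH:7]=[CH2:3]` and the ketene `O=[C:4]=[CH:5]CO`. Read off the drawings, C5 gives up both of its ring bonds, so C3 and N7 leave as one fragment, in which C3-N7 rises to a double bond. H4 moves from C4 to the neighbouring atom C5, and C5-C4 rises to a double bond. The hydroxymethyl group stays on C5 throughout, and the carbonyl oxygen stays on C4.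

The drawings leave several things open. Does the ring open while the hydrogen moves, or does one event precede the other? Where on the path does the transition state lie? How high is the barrier?

Two conventions are needed for what comes next. For the extent of bonding, the bond orders are of Wiberg's kind, in the IAO basis. For the energies, what follows is electronic energy at B3LYP-D3(BJ)/def2-SVP in the gas phase wherever nothing else is named, with each barrier counted from the minimum at the reactant end of the path.

The sequence is taken up by pairing a ring bond with a bond to the migrating hydrogen. For the ring bond to nitrogen and the aldehyde bond to hydrogen, along the path C5-N7 changes before C4-H4. For the carbon-carbon ring bond and the new bond to hydrogen, along the path C5-C3 changes before C5-H4. As to the overall form, the path has a single stage.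

The place to look next is the top of the profile, where the state of the two ring bonds can be set beside the position of H4 between C4 and C5. The calculation finds that at 61% of the stretch of the path in which the bonds change the electronic energy at B3LYP-D3(BJ)/def2-SVP in the gas phase is 75.0 kcal/mol above the minimum at the reactant end of the path, with C5-H4 at 1.70 Å (bond order 0.21), C4-H4 at 1.20 Å (0.64), C5-C3 at 2.29 Å (0.18), C5-N7 at 2.47 Å (0.14). This point is the saddle point itself: the transition state comes at 61% of the stretch of the path in which the bonds change.

What remains is the hydrogen transfer and the separation of the two fragments. Near the product end of the stretch, the things to inspect are the distance of H4 from its old partner C4, its distance to C5, and the gap between C5 and the departing imine atoms. There, at 96% of the stretch of the path in which the bonds change the electronic energy at B3LYP-D3(BJ)/def2-SVP in the gas phase is 36.7 kcal/mol above the minimum at the reactant end of the path, with C5-H4 at 1.13 Å (bond order 0.81), C4-H4 at 1.71 Å (0.08), C5-C3 at 2.53 Å (0.05), C5-N7 at 2.71 Å (0.02).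

The height of the climb is the last open question. The path's own profile yields a 75.0 kcal/mol barrier in electronic energy above the minimum at the reactant end of the path at B3LYP-D3(BJ)/def2-SVP in the gas phase. A single-point energy on the same geometries gives a 78.8 kcal/mol barrier in electronic energy above the minimum at the reactant end of the path at ωB97M-V/def2-TZVP//B3LYP-D3(BJ)/def2-SVP in the gas phase.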